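`c1ccc([N+:1](=[CH2:4])[O-:8])cc1.FC(F)(F)[CH:6]=[CH2:5]`

What happens to this cycloaddition when the phenyl group on N1 is replaced by a (methoxycarbonyl)methyl group?

Good question, so let us take it slowly, beginning with what stays the same. Both reactions use the same alkene, `[CH2:5]=[CH:6]C(F)(F)F`, with its trifluoromethyl group on C6. Both dipoles also have the same reacting core: a methylene carbon, C4, double-bonded to a positively charged N1, which also carries the negatively charged oxygen O8. Here is the phenyl member as drawn: `c1ccc([N+:1](=[CH2:4])[O-:8])cc1.FC(F)(F)[CH:6]=[CH2:5]>>FC(F)(F)[C@@H:6]1[CH2:4][N:1](c2ccccc2)[O:8][CH2:5]1`. Here is the other member: `COC(=O)C[N+:1](=[CH2:4])[O-:8].FC(F)(F)[CH:6]=[CH2:5]>>COC(=O)C[N:1]1[CH2:4][C@H:6](C(F)(F)F)[CH2:5][O:8]1`. Read across either one. C4-C6 forms, O8-C5 forms, and a ring of five atoms closes. C4-N1 and C6-C5 each drop to a single bond. Both transition states have the exo shape.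

Now the change itself. The group that varies sits on N1, the middle atom of the dipole. No new bond forms at N1, while its neighbours C4 and O8 each take one. The varied group therefore stands next to the atoms that gain bonds, and on neither of them. That leaves three questions. What does the swap do to the barrier? Do the two new bonds respond differently? Where does each reaction end?

Energies come first, and unless something else is named, barriers are counted from the separated molecules and given in electronic energy, in the gas phase, at ωB97M-V/def2-TZVP//B3LYP-D3(BJ)/def2-SVP. In the calculation, from the phenyl member to the (methoxycarbonyl)methyl member the barrier in electronic energy above the separated molecules at ωB97M-V/def2-TZVP//B3LYP-D3(BJ)/def2-SVP in the gas phase goes up by 2.1 kcal/mol, from 6.0 kcal/mol to 8.1 kcal/mol.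

Next, the transition states. Both new bonds start at a neighbour of N1, so we take them as a pair and ask how far each has come. The bond orders are of Wiberg's kind, in the IAO basis, at B3LYP-D3(BJ)/def2-SVP. At the transition state of the phenyl member, O8-C5 and C4-C6 are about equally far along. Turning to the second dipole, at the transition state of the (methoxycarbonyl)methyl member, O8-C5 and C4-C6 are about equally far along. Where do these structures stand on the path? Here, the transition state is early in both members. And set side by side, the two members are about the same in the mean share of their change in bond order that the two forming bonds have made, the share of its change in bond order that C4-C6 has made, the share of its change in bond order that O8-C5 has made and the synchronicity, all at the transition state.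

Where does each reaction end? For the two ring products, the reaction energy in electronic energy between the separate, relaxed molecules of the two sides at ωB97M-V/def2-TZVP//B3LYP-D3(BJ)/def2-SVP in the gas phase for the (methoxycarbonyl)methyl member, -38.9 kcal/mol, is higher than that for the phenyl member, -40.7 kcal/mol.

Last, the barriers from the calculation that produced the geometries: the barrier in electronic energy above the separated molecules at B3LYP-D3(BJ)/def2-SVP in the gas phase for the (methoxycarbonyl)methyl member, 2.5 kcal/mol, is higher than that for the phenyl member, 0.3 kcal/mol.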